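Here is the step, an iodo imidazopyrazine meeting a bipyridine copper methoxide, and the bonds come first: `COc1ccc(-c2cn3c[c:1]([I:4])nc(N)c3n2)cc1.[Cu:2]<-1([O:3]C)<-[n]2c(-c3cccc[n]13)cccc2>>[Cu:2]<-1([c:1]2nc(c3n(c2)cc(-c2ccc(OC)cc2)n3)N)(<-[n]2c(cccc2)-c2[n]1cccc2)([O:3]C)[I:4]`. As the drawing has it, Cu2-C1 and Cu2-I4 form, and C1-I4 breaks. What happens here is the cleavage of an aryl-halogen bond at a neutral copper complex, an oxidative addition. The ligands of Cu2 at the start include bipyridine and methoxide. Both nitrogens of the chelate sit on Cu2, and O3 is bonded to it directly. Behind the energies and coordinates stands OrbMol v2 (a neural network potential). At the start the two molecules make up a single complex. The aryl halide is not yet bound to Cu2 at the start, and its approach is part of the climb. The complex was treated as a singlet throughout. The partner is an aryl iodide with I4 on C1, and C1 stands beside a ring nitrogen; an amino group and a methoxyphenyl arm sit elsewhere on the fused rings.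

The forecaster had the drawing, the kind of step, the method and a note on the starting form, and no number. The forecaster judged the metal electron-rich, fed by the chelate and the methoxide, and it pictured filled metal orbitals pushing into the antibonding orbital of C1-I4 in one concerted three-centre climb. It reasoned that the electron-poor ring helped, with the neighbouring nitrogen lowering the acceptor orbital and leaving the approach to C1 unhindered, while the amino group and the anisyl arm lay too far off to undo this. It also judged the start a truly bound minimum, held by amino hydrogens reaching O3 and by dispersion between the flat rings, and it expected part of that hold to be paid back on the way up. The forecaster expected a crowded final form, with the new bonds to Cu2 only partly repaying the broken C1-I4 bond, and it called the step clearly uphill. From that uphill course it reasoned that the top of the barrier came fairly late, with Cu2-C1 already approaching its final value and C1-I4 well stretched.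

Now the calculation. OrbMol v2 approximates ωB97M-V/def2-TZVPD; a small network trained at that level on similar steps corrected its electronic energies. Take the energies first, then the geometry. The measure is gas-phase electronic energy, from the starting minimum. The path passes through a saddle point 25.5 kcal/mol above the start. The start is one located arrangement of the partners, in one conformer, which need not be the lowest. The forecast of 27.0 kcal/mol for the barrier turned out 1.5 kcal/mol too high. Counted from the start, the final form is 15.1 kcal/mol higher. For the end minus the start the forecast stood at 13.0 kcal/mol, 2.1 kcal/mol too low. The final form then faces a barrier of 10.4 kcal/mol for the way back.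

Now the geometry, starting with the bond that breaks. C1-I4 passes from 2.09 Å through 2.38 Å at the top of the barrier to 3.09 Å. For C1-I4 in the transition structure the guess, 2.38 Å, equals what was computed. Cu2-C1 passes from 2.08 Å at the top of the barrier to 1.89 Å in the final form. On Cu2-C1 in the transition structure the forecaster offered 2.00 Å, which is 0.08 Å too short. At the top of the barrier Cu2-I4 is 2.62 Å, in the final form 2.51 Å. The angle C1-Cu2-I4 is 60° at the top of the barrier and 88° in the final form. The angle O3-Cu2-C1 is 96° at the top of the barrier and 88° in the final form. Cu2-O3 is 1.93 Å at the top of the barrier and 1.84 Å in the final form. This is a single step of the cycle, from a complex taken as already formed. One nitrogen of the chelating ligand is held only loosely by copper once this step has ended.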